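`Fc1ccc([N:4]=[N+:7]=[N-:6])cc1.CO/[CH:1]=[CH:5]/C=O`

The bonds that have to be made are N4-C1 and N6-C5, and the reaction as drawn is `Fc1ccc([N:4]=[N+:7]=[N-:6])cc1.CO/[CH:1]=[CH:5]/C=O>>CO[C@@H:1]1[N:4](c2ccc(F)cc2)[N:7]=[N:6][C@H:5]1C=O`. The step drawn here, read from left to right, is a 1,3-dipolar cycloaddition of an azide to an alkene. Both new bonds join the two partners, and every atom of both reactants stands in the drawn product.

On the azide side, N4 carries the fluorinated benzene ring and is drawn doubly bonded to the central atom N7, which bears the positive formal charge; the terminal atom N6 bears the negative one. In the drawn product N4-N7 drops to a single bond, and N4 is bonded to three atoms: a ring carbon, N7 and C1. On the alkene side, C1 carries the methoxy group and C5 the formyl group, and C1-C5 drops to a single bond. N4 and N6, the two ends of the azide, meet C1 and C5, the two ends of the alkene: N4 goes to the carbon bearing the methoxy group, N6 to the carbon bearing the formyl group. The atoms C1, N4, N7, N6 and C5 are linked by the new bonds into a ring of five atoms, and both formal charges are gone.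

For what comes next, unless something else is named, barriers are counted from the complex of the two partners and given in electronic energy, in the gas phase, at B3LYP-D3(BJ)/def2-SVP. Throughout, the bond orders are of Wiberg's kind, in the IAO basis. The atoms to watch on the way are N4 with C1 and N6 with C5, and in the calculation at 24% of the stretch of the path in which the bonds change, the electronic energy at B3LYP-D3(BJ)/def2-SVP in the gas phase is 17.8 kcal/mol above the complex of the two partners, with N4-C1 at 2.27 Å (bond order 0.16), N6-C5 at 2.42 Å (0.13).

Where does the transition state lie? The transition state is reached at 46% of the stretch of the path in which the bonds change. How high does it stand? The calculation gives a 21.6 kcal/mol barrier in electronic energy above the complex of the two partners at B3LYP-D3(BJ)/def2-SVP in the gas phase. Beside it stands a 25.5 kcal/mol barrier in electronic energy above the complex of the two partners at ωB97M-V/def2-TZVP//B3LYP-D3(BJ)/def2-SVP in the gas phase. The optimised structure at that point has the reacting atoms in a ring of five atoms, and it is s-cis: the carbonyl group on C5 has its oxygen on the same side of its bond to C5 as the double bond C1-C5.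

How far has the making of the new bonds come at the transition state? The two forming bonds have made 38% of their change in bond order at the transition state, on average: by that measure (under 40% early, over 60% late) it is early; where it lies on the way, in per cent of the stretch, is another measure. The path runs in one stage.

With N4-C1 and N6-C5 still the bonds to look at, at 96% of the stretch of the path in which the bonds change, the electronic energy at B3LYP-D3(BJ)/def2-SVP in the gas phase is 3.3 kcal/mol below the complex of the two partners, with N4-C1 at 1.58 Å (bond order 0.86), N6-C5 at 1.58 Å (0.91). The path goes on beyond the point at 96% of that stretch: the energy there is still 8.7 kcal/mol above the minimum at the product end of the path. The step has a -12.0 kcal/mol reaction energy in electronic energy between the minima at the two ends of the path at B3LYP-D3(BJ)/def2-SVP in the gas phase.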